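`CC(=O)[N-:3][N+:8](C)=[CH2:6].N#CC[C:4]#[CH:5]>>CC(=O)[N:3]1[N:8](C)[CH2:6][C:4](CC#N)=[CH:5]1`

`CC(=O)[N-:3][N+:8](C)=[CH2:6].Clc1ccc([C:4]#[CH:5])cc1>>CC(=O)[N:3]1[N:8](C)[CH2:6][C:4](c2ccc(Cl)cc2)=[CH:5]1`

Each of the two reactions drawn here, read from left to right, is a 1,3-dipolar cycloaddition of an azomethine imine to an alkyne.

In both reactions the azomethine imine is the same molecule, `[CH2:6]=[N+:8](C)[N-:3]C(C)=O`: N3 carries an acetyl group and a formal negative charge, N8 carries a methyl group and a formal positive charge, and N8 is double-bonded to the methylene carbon C6. N3 and N8 are joined to each other. Each partner is a terminal alkyne with the triple bond C4-C5, in which C5 bears a hydrogen and C4 bears the group that varies. Both reactions form the same two bonds, C6-C4 and N3-C5. C6-N8 drops to a single bond, and C4-C5 drops to a double bond. The one change between the two reactions is the group on C4, an atom that gains a bond. In the cyanomethyl member, `[CH:5]#[C:4]CC#N`, this group is a methylene carbon bearing a cyano group. In the 4-chlorophenyl member, `[CH:5]#[C:4]c1ccc(Cl)cc1`, it is a benzene ring joined to C4 through one ring carbon, with chlorine on the ring carbon opposite. Each product is a five-membered ring of N3, N8, C6, C4 and C5, with the acetyl group on N3, the methyl group on N8 and a hydrogen on C5: `CC(=O)N1C=C(CC#N)CN1C` for the cyanomethyl member and `CC(=O)N1C=C(c2ccc(Cl)cc2)CN1C` for the 4-chlorophenyl member.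

Which barrier is the lower is said only for gaps over 1.0 kcal/mol; every barrier below is computed at B3LYP-D3(BJ)/def2-SVP in the gas phase; a barrier means, for both members, the height above the separated molecules; the geometries come from B3LYP-D3(BJ)/def2-SVP for both kinds of energy, the harmonic frequencies from the same level; the free energies are for 298.15 K, each molecule taken as an ideal gas at 1 atm; two freely moving molecules have become one body at the saddle point, which trades translation and rotation for vibration, and the free energy counts this trade where the electronic energy does not.

The cyanomethyl member comes to a barrier of 6.1 kcal/mol in electronic energy, the 4-chlorophenyl member to one of 8.1 kcal/mol, a gap of 2.0 kcal/mol with the cyanomethyl member as the lower.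

In free energy one finds a barrier of 19.8 kcal/mol for the cyanomethyl member and of 20.9 kcal/mol for the 4-chlorophenyl member, a gap of 1.1 kcal/mol with the cyanomethyl member as the lower.

The change from electronic energy to free energy moves the cyanomethyl member's barrier by +13.7 kcal/mol and the 4-chlorophenyl member's by +12.8 kcal/mol; the 4-chlorophenyl member's barrier less the cyanomethyl member's makes a gap of +2.0 kcal/mol before the change and of +1.1 kcal/mol after, a move of 0.9 kcal/mol.

Over 147 counted pairs, made of 168 reactions of this class, the median size of a barrier's move is 13.7 kcal/mol, that of a gap's move 0.6 kcal/mol; 1.0 kcal/mol or less is the move of eight gaps in ten; of the 103 pairs whose gap is called in electronic energy, the order in free energy is the same in 92, the reverse in none and too close to call in 11; this pair is one of those counted.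

Should a further pair of this class come up, what the gap is in electronic energy serves as the estimate in free energy, and eight of ten stay within 1.0 kcal/mol of that; against a gap's 0.6 kcal/mol, a barrier's own median move is 13.7 kcal/mol: twice as much or more; none of these numbers says how accurate the harmonic treatment is.

Here the gap moves by 0.9 kcal/mol, which is within the allowance of 1.0 kcal/mol; the order of the two holds, with the cyanomethyl member the lower in electronic energy as in free energy.

How often such an estimate holds was counted on some computed cases of the class; for further cases it may hold less often.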